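`C[N:10]1[C:1](=[O:7])[C:8](=[O:3])[CH:6]=[C:9]1F`

A methyl group sits on N10 of this five-membered ring, and fluorine sits on C9, the ring neighbour of N10 on one side. On its other side N10 carries C1, a carbonyl carbon bearing O7. C1 is joined to C8, a second carbonyl carbon bearing O3, so the two carbonyl groups stand side by side. C6, with its one hydrogen, links C8 to C9 and is drawn with a double bond to C9. The step as drawn is `C[N:10]1[C:1](=[O:7])[C:8](=[O:3])[CH:6]=[C:9]1F>>C/[N:10]=[C:9](\F)[CH:6]=[C:8]=[O:3].[C-:1]#[O+:7]`. As drawn, from left to right, this step is a loss of carbon monoxide from a pyrrole-2,3-dione to an imidoylketene.

Two bonds break, N10-C1 and C1-C8, and C1 is the atom common to both. On the right of the arrow, C1 and O7 have left as carbon monoxide. N10 now carries a double bond to C9 and C6-C9 has dropped to a single bond, while C8 stands between C6 and O3 as the middle carbon of a ketene.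

Which bond goes, in what manner, and at what cost? The forecaster reasoned that C1-C8 should give way ahead of N10-C1 because a bond between two carbonyl carbons should be weak and an amide bond should hold on longer. It pictured a first stage of mostly C1-C8 stretching and a second stage of mostly N10-C1 rupture. The forecaster reasoned that the gain of a carbon-oxygen triple bond and a ketene should offset the loss of an amide and a ring; that balance should place the transition state in the middle of the path. The forecaster guessed a height for the barrier from the heating that this loss of carbon monoxide should need.

The level is B3LYP-D3(BJ)/def2-SVP in the gas phase and the energies are given in electronic energy, unless something else is named; a barrier is counted from the minimum at the reactant end of the path. Bond orders are Wiberg bond orders in the IAO basis. The atom to watch is C1, with its bonds to N10 and C8. At 3% of the stretch of the path in which the bonds change the electronic energy at B3LYP-D3(BJ)/def2-SVP in the gas phase is 7.3 kcal/mol above the minimum at the reactant end of the path, with N10-C1 at 1.46 Å (bond order 1.02), C1-C8 at 1.70 Å (0.79).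

Back to C1 and the same two bonds. At 50% of that stretch the energy is 36.9 kcal/mol, with N10-C1 at 2.06 Å (bond order 0.33), C1-C8 at 2.12 Å (0.35).

How do N10-C1 and C1-C8 compare along the stretch? N10-C1 is half changed at 33% of the stretch of the path in which the bonds change. C1-C8 is half changed at 44% of that stretch. The blind forecast that C1-C8 would change before N10-C1 along the path is one that these numbers lean against: they put N10-C1 ahead, though not by enough on every measure for a firm call.

Now the shape of the path. The forecast that the path would run in two stages does not hold: along the path the bonds change in one stage.

Where does the transition state lie? The transition state lies at 53% of the stretch of the path in which the bonds change. The blind forecast that the transition state would be central does not hold: the two breaking bonds have made 68% of their change in bond order at the transition state, on average: by that measure (under 40% early, over 60% late) it is late; where it lies on the way, in per cent of the stretch, is another measure.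

How high is the transition state? The calculation gives a barrier in electronic energy above the minimum at the reactant end of the path at ωB97M-V/def2-TZVP//B3LYP-D3(BJ)/def2-SVP in the gas phase that comes to 35.5 kcal/mol. Beside it stands a barrier in electronic energy above the minimum at the reactant end of the path at B3LYP-D3(BJ)/def2-SVP in the gas phase that comes to 37.0 kcal/mol. The blind forecast of 33.0 kcal/mol for the barrier in electronic energy above the minimum at the reactant end of the path at B3LYP-D3(BJ)/def2-SVP in the gas phase lies 4.0 kcal/mol under the calculated value.

At 50% of the stretch of the path in which the bonds change the path is not yet at its end: the energy there lies 8.9 kcal/mol above the minimum at the product end of the path. The step comes with a reaction energy of 28.0 kcal/mol in electronic energy between the minima at the two ends of the path at B3LYP-D3(BJ)/def2-SVP in the gas phase. At this level, in electronic energy, the step runs further uphill than the forecaster's balance of gains and losses implied. With the geometries unchanged, a better level, ωB97M-V/def2-TZVP, gives this step a reaction energy of +19.5 kcal/mol.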